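In `CO[B:1](OC)[CH2:5]/[CH:9]=[CH:3]/c1ccncc1>>CO[B:1](OC)[C@H:3](c1ccncc1)[CH:9]=[CH2:5]`, B1-C3 has to form and B1-C5 has to break. Boron keeps its two methoxy groups throughout. C3 carries the pyridine ring on both sides. C5-C9 rises to a double bond and C9-C3 drops to a single bond. As drawn, from left to right, this step is a 1,3-borotropic shift of an allylboron compound.

I fix my structures now. The reactant, the saddle point and the product were all optimised at B3LYP-D3(BJ)/def2-SVP. Every other level I use is a single point on those structures. I have three questions. How high is the barrier at the level of the geometry? What does each other level give for that barrier? What does each give for the reaction energy? Barriers are counted from the reactant at its lowest located minimum; unless something else is named they are given in electronic energy, in the gas phase, at B3LYP-D3(BJ)/def2-SVP.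

I begin at home. The saddle point carries a barrier in electronic energy above the reactant at its lowest located minimum at B3LYP-D3(BJ)/def2-SVP in the gas phase that comes to 43.2 kcal/mol. Between the two sides stands a 5.7 kcal/mol reaction energy in electronic energy between the separate, relaxed molecules of the two sides at B3LYP-D3(BJ)/def2-SVP in the gas phase.

I stay with this functional and change the basis set. One single point brings a barrier in electronic energy above the reactant at its lowest located minimum at B3LYP-D3(BJ)/6-31G(d)//B3LYP-D3(BJ)/def2-SVP in the gas phase that comes to 43.9 kcal/mol. How far is that from my starting barrier? Set against B3LYP-D3(BJ)/def2-SVP, B3LYP-D3(BJ)/6-31G(d)//B3LYP-D3(BJ)/def2-SVP moves the barrier, counted from the reactant at its lowest located minimum, by 0.8 kcal/mol, which counts as about the same, both in electronic energy in the gas phase. For the two sides I write down a 5.7 kcal/mol reaction energy in electronic energy between the separate, relaxed molecules of the two sides at B3LYP-D3(BJ)/6-31G(d)//B3LYP-D3(BJ)/def2-SVP in the gas phase.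

Now the other basis set. The saddle point now carries a barrier in electronic energy above the reactant at its lowest located minimum at B3LYP-D3(BJ)/def2-TZVP//B3LYP-D3(BJ)/def2-SVP in the gas phase that comes to 45.1 kcal/mol. Set against B3LYP-D3(BJ)/def2-SVP, B3LYP-D3(BJ)/def2-TZVP//B3LYP-D3(BJ)/def2-SVP raises the barrier, counted from the reactant at its lowest located minimum, by 1.9 kcal/mol, both in electronic energy in the gas phase. The two sides come out with a 5.7 kcal/mol reaction energy in electronic energy between the separate, relaxed molecules of the two sides at B3LYP-D3(BJ)/def2-TZVP//B3LYP-D3(BJ)/def2-SVP in the gas phase.

I change the functional next, and take its two basis sets in turn. Here I get a barrier in electronic energy above the reactant at its lowest located minimum at M06-2X/6-31G(d)//B3LYP-D3(BJ)/def2-SVP in the gas phase that comes to 39.7 kcal/mol. And the shift? Set against B3LYP-D3(BJ)/def2-SVP, M06-2X/6-31G(d)//B3LYP-D3(BJ)/def2-SVP lowers the barrier, counted from the reactant at its lowest located minimum, by 3.5 kcal/mol, both in electronic energy in the gas phase. The two sides stand at a 4.9 kcal/mol reaction energy in electronic energy between the separate, relaxed molecules of the two sides at M06-2X/6-31G(d)//B3LYP-D3(BJ)/def2-SVP in the gas phase.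

On to its second basis set. I note a barrier in electronic energy above the reactant at its lowest located minimum at M06-2X/6-311+G(d,p)//B3LYP-D3(BJ)/def2-SVP in the gas phase that comes to 40.3 kcal/mol. Set against B3LYP-D3(BJ)/def2-SVP, M06-2X/6-311+G(d,p)//B3LYP-D3(BJ)/def2-SVP lowers the barrier, counted from the reactant at its lowest located minimum, by 2.8 kcal/mol, both in electronic energy in the gas phase. For the two sides there is a 4.2 kcal/mol reaction energy in electronic energy between the separate, relaxed molecules of the two sides at M06-2X/6-311+G(d,p)//B3LYP-D3(BJ)/def2-SVP in the gas phase.

One functional remains, on the basis set of the geometry. I read a barrier in electronic energy above the reactant at its lowest located minimum at PBE0-D3(BJ)/def2-SVP//B3LYP-D3(BJ)/def2-SVP in the gas phase that comes to 38.8 kcal/mol. What is the shift this time? Set against B3LYP-D3(BJ)/def2-SVP, PBE0-D3(BJ)/def2-SVP//B3LYP-D3(BJ)/def2-SVP lowers the barrier, counted from the reactant at its lowest located minimum, by 4.3 kcal/mol, both in electronic energy in the gas phase. My last entry for the two sides is a 5.9 kcal/mol reaction energy in electronic energy between the separate, relaxed molecules of the two sides at PBE0-D3(BJ)/def2-SVP//B3LYP-D3(BJ)/def2-SVP in the gas phase.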